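The forecaster thought first of the pair of formal charges on the substrate. The step as drawn is `CC(C)(C)O[C@@:5](Oc1ccccc1)([N@@H+:10]1CCC(CNC(=O)c2c(-c3cccc(Cl)c3)ccc(Cl)c2F)=C(F)C1)[O-:6].[nH:3]1cccc[c:4]1=[O:11]>>O=C(NCC1CC[N:10](CC=1F)[C@@:5](OC(C)(C)C)(Oc1ccccc1)[OH:6])c1c(F)c(ccc1-c1cc(ccc1)Cl)Cl.[n:3]1[c:4]([OH:11])cccc1`. The change drawn is a proton relay through 2-pyridone which converts a zwitterionic tetrahedral adduct into the neutral form.

The structures can be read directly. In the substrate, C5 bears a tert-butoxy group, a phenoxy group, O6 with a formal negative charge, and N10 with a formal positive charge. N10 lies in a six-membered ring that holds a fluorinated carbon-carbon double bond, and it carries H10. The pyridone carries H3 on its ring nitrogen N3, and C4 bears O11. Two bonds form, O6-H3 and H10-O11, and two break, N10-H10 and N3-H3. In the products, O6 bears the former H3, N10 is a neutral amine nitrogen, and O11 bears the former H10 on a ring whose N3 has lost its hydrogen.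

The forecaster reasoned that a charge pair of this kind would be very high in energy in the gas phase. The negatively charged oxygen was expected to be extremely basic. The forecaster argued that the ammonium proton would be unusually acidic because of the three oxygens on the neighbouring carbon. The forecaster pictured the pyridone resting on the substrate with short contacts at both ends. That cyclic arrangement should need little reorganisation. The forecaster inferred one figure for the barrier from these points.

For the geometry, the forecaster expected a concerted but asynchronous transfer in an early step. The negatively charged oxygen was thought to be the strongest driver, and H3 was expected to lie close to O6 in the transition state. The forming O6-H3 bond should therefore be fairly short. The ammonium proton should be only moderately stretched. The forecaster reasoned that N10-H10 should be clearly lengthened from its normal value but unbroken.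

A neural network potential named OrbMol v2 gave both geometries and energies. The zero is the starting minimum, with gas-phase free energy (298 K, 1 atm, Grimme's treatment of low modes); in that minimum the molecules form one complex. For the height of this step, the calculation returns a barrier of 3.6 kcal/mol. The blind forecast of 3.0 kcal/mol for the barrier lies 0.6 kcal/mol under the calculated value. GFN2-xTB yielded the bond orders, of Wiberg's kind. The start is one located arrangement of the partners, in one conformer, which need not be the lowest.

On the side of the negatively charged oxygen, the optimised structures show O6-H3 at 1.00 Å at the path's product end and O6-H3 measuring 1.13 Å in the transition state. The guess of 1.15 Å for O6-H3 is 0.02 Å longer than the calculated value. The second forming bond appears with H10-O11 measuring 1.00 Å at the end of the path. At the transition state, O6-H3 at the saddle point, 1.13 Å, is shorter than H10-O11, 1.42 Å.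

Of the two forming bonds, the saddle point has O6-H3 with a bond order of 0.53 at the saddle and H10-O11 with a bond order of 0.24. Of the two breaking bonds, it has N3-H3 with a bond order of 0.33 and N10-H10 with a bond order of 0.64. Among the heavy-atom bonds, the same structure has C5-O6 with a bond order of 1.12 and O11-C4 with a bond order of 1.36.

On the pyridone nitrogen, the computation yields N3-H3 of length 1.04 Å in the path's first minimum and N3-H3 measuring 1.38 Å at the transition state. At the ammonium nitrogen, the structures show N10-H10 measuring 1.05 Å at the reactant end of the path and N10-H10 measuring 1.13 Å in the transition state. The guess of 1.20 Å for N10-H10 is 0.07 Å longer than the calculated value. The potential approximates ωB97M-V with def2-TZVPD. To match DFT on similar steps, the energy of the saddle point was lowered by three tenths of a kcal/mol.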